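Start by reading the drawing, `c1cc(-[c:6]2cc[c:7]([O:4][CH2:10][CH:9]=[CH2:8])[cH:3][cH:2]2)co1>>C1=C[C:6](c2ccoc2)=[CH:2][C@@H:3]([CH2:8][CH:9]=[CH2:10])[C:7]1=[O:4]`, for the groups that sit on the reacting atoms. On the left you have a benzene ring. Its carbon C7 carries O4, and O4 carries an allyl group: C10 is the methylene end bonded to oxygen, C9 is the middle carbon, and C8 is the terminal alkene carbon. Next to C7 stands C3, a ring carbon that bears only hydrogen, and next to C3 stands C2. Across the ring from C7 sits C6, which carries a furan ring.

As drawn, from left to right, this step is a Claisen-type [3,3]-sigmatropic rearrangement of an allyl vinyl or allyl aryl ether, sulfide or amine.

Now compare the two sides, and you can name what must change. C3-C8 forms and O4-C10 breaks. C7-O4 rises to a double bond, C9-C8 drops to a single bond, and C10-C9 gains double-bond character. At the transition state of this path, six atoms form a ring, and they lie roughly as in the boat form of cyclohexane.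

What would you expect from the structures alone? The forecaster reasoned that O4-C10 was the weaker, more polarized bond and that the ring carbon C3 would resist pyramidalizing. So the forecaster expected O4-C10 to change before C3-C8. The forecaster reasoned that a dienone product would make the step uphill and that the transition state should therefore be late. The forecaster reasoned that the boat arrangement would push the barrier above the usual range. The forecaster assumed a single saddle with no intermediate, and it expected the path to run in one stage.

Now for the path itself. Unless something else is named, barriers are counted from the minimum at the reactant end of the path and given in electronic energy, in the gas phase, at B3LYP-D3(BJ)/def2-SVP. Bond orders are Wiberg bond orders in the IAO basis and charges are IAO charges.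

Put your eye on C3-C8 and O4-C10: at 27% of the stretch of the path in which the bonds change, the electronic energy at B3LYP-D3(BJ)/def2-SVP in the gas phase is 30.2 kcal/mol above the minimum at the reactant end of the path, with C3-C8 at 2.56 Å (bond order 0.10), O4-C10 at 1.87 Å (0.59).

How high is the climb? The calculation gives a 44.6 kcal/mol barrier at ωB97M-V/def2-TZVP//B3LYP-D3(BJ)/def2-SVP in the gas phase, in electronic energy, above the minimum at the reactant end of the path. Beside it stands a 37.3 kcal/mol barrier at B3LYP-D3(BJ)/def2-SVP in the gas phase, in electronic energy, above the minimum at the reactant end of the path. The blind forecast of 38.0 kcal/mol for the barrier in electronic energy above the minimum at the reactant end of the path at B3LYP-D3(BJ)/def2-SVP in the gas phase was 0.7 kcal/mol too high, which counts as a hit.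

Where does the transition state lie? The transition state comes at 55% of the stretch of the path in which the bonds change. The blind forecast that the transition state would be late does not hold: at the transition state the two forming and breaking bonds stand, on average, at 55% of their change in bond order; under 40% counts as early and over 60% as late, so it is central; the per cent of the stretch measures something else, the place on the way.

Do C3-C8 and O4-C10 change together, or one after the other? O4-C10 has made half of its change by 35% of the stretch of the path in which the bonds change, and C3-C8 has made half of its change by 66% of that stretch. As to the sequence, the blind forecast that O4-C10 would change before C3-C8 along the path holds: along the path O4-C10 changes before C3-C8. The forecast that the path would run in one stage holds: the path runs in one stage.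

Now take C3-C8 and O4-C10 once more: at 76% of the stretch of the path in which the bonds change, the electronic energy at B3LYP-D3(BJ)/def2-SVP in the gas phase is 34.1 kcal/mol above the minimum at the reactant end of the path, with C3-C8 at 2.02 Å (bond order 0.60), O4-C10 at 2.42 Å (0.09).

From the point at 76% of that stretch the energy has 21.7 kcal/mol yet to fall to the minimum at the product end of the path. For the step as a whole, the calculation finds a 12.4 kcal/mol reaction energy at B3LYP-D3(BJ)/def2-SVP in the gas phase, in electronic energy, between the minima at the two ends of the path.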